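All that the forecaster could see was structural: the drawn molecules, the bonds that change, the level and the medium, with no number from the calculation in view. The step as drawn is `CO[B:7](OC)[C@H:2]1[CH:3]=[CH:6][C:8](c2ccncc2)=[CH:9]1>>CO[B:7](OC)[C@@H:3]1[CH:2]=[CH:9][C:8](c2ccncc2)=[CH:6]1`. The step drawn here, read from left to right, is a [1,5]-sigmatropic shift of a boryl group around a cyclopentadiene ring. The two sides of this step are mirror images of one molecule, which a drawing without stereo marks does not show: the step is degenerate.

In the reactant, B7 carries two methoxy groups and sits on C2, the one saturated carbon of the five-membered ring. C8 bears the pyridyl group and lies between C6 and C9. In the drawing, B7-C2 breaks and B7-C3 forms. C3-C6 and C8-C9 each drop to a single bond, while C2-C9 and C6-C8 each rise to a double bond.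

The forecaster reasoned that the empty p orbital of boron could accept electron density from the diene during the migration. It thought that the methoxy groups would donate into that orbital and make boron a weaker acceptor. That weakening should push the barrier up, and the rigid five-membered ring should hold it down. The forecaster reasoned that the pyridyl group on C8 would keep the same conjugation on both sides, so that the two minima should be essentially degenerate. The forecaster inferred that the transition state would be symmetric and central, with boron equally distant from C2 and C3. It expected both boron-carbon bonds to stretch to one shared length at that point, and it guessed a single figure for the barrier.

Energies come next. Barriers are counted from the minimum at the reactant end of the path; unless something else is named they are given in electronic energy with zero-point energy, in the gas phase, at ωB97M-V/def2-TZVP//B3LYP-D3(BJ)/def2-SVP. The two ends of the path are linked by a -0.1 kcal/mol reaction energy in electronic energy with zero-point energy between the minima at the two ends of the path at ωB97M-V/def2-TZVP//B3LYP-D3(BJ)/def2-SVP in the gas phase. The climb from the reactant comes out as a barrier in electronic energy with zero-point energy above the minimum at the reactant end of the path at ωB97M-V/def2-TZVP//B3LYP-D3(BJ)/def2-SVP in the gas phase that comes to 13.1 kcal/mol. The blind forecast of 19.0 kcal/mol for the barrier in electronic energy with zero-point energy above the minimum at the reactant end of the path at ωB97M-V/def2-TZVP//B3LYP-D3(BJ)/def2-SVP in the gas phase lies 5.9 kcal/mol over the calculated value. The path runs in one stage.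

Geometry is the next question. The bond that must break starts from B7-C2 at 1.60 Å at the reactant end of the path. The saddle point has B7-C2 at 1.81 Å at the transition state. The forecast of 1.95 Å for B7-C2 is 0.14 Å longer than the calculated value and counts as a hit. On the other side, the path ends with B7-C3 at 1.60 Å at the product end of the path. Its counterpart in the optimised saddle structure is B7-C3 at 1.82 Å at the transition state. The forecast of 1.95 Å for B7-C3 is 0.13 Å longer than the calculated value and counts as a hit.

A measure of bonding is needed next. By bond order is meant the Wiberg bond order in the IAO basis, by charge the IAO charge, at B3LYP-D3(BJ)/def2-SVP. The two boron-carbon contacts show B7-C3 with a bond order of 0.48 at the transition state and B7-C2 with a bond order of 0.48. Around the ring, the saddle structure has C2-C9 with a bond order of 1.32 and C6-C8 with a bond order of 1.39. Beside these come C3-C6 with a bond order of 1.33 and C8-C9 with a bond order of 1.39. B7-C3 has made 52% of its change in bond order, and B7-C2 has made 47% of its change in bond order. On average the two forming and breaking bonds stand at 50% of their change in bond order. The pair moves with a synchronicity of 0.95 at the transition state. As for the position of the saddle point along the path, the blind forecast that the transition state would be central holds: the transition state is central.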